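Start with the groups in `C[CH2:4][C:6][O:9]C>>C/[CH:4]=[CH:6]\[O:9]C`. C6 carries a methoxy group through O9, and its one other neighbour is C4. As drawn on the left, C6 has two bonds and no hydrogen at all. That is a carbene carbon. Next door, C4 is a methylene carbon: it holds a methyl group, C6 and two hydrogens, one of which is named H4. Read along the chain of `CC[C]OC` and the heavy atoms run carbon, carbon, carbon, oxygen, carbon.

Now the right-hand side, `C/[CH:4]=[CH:6]\[O:9]C`. The heavy atoms run in the same order, and nothing has come in or gone away, so the two structures are isomers. The product is an enol ether. C6 now holds the former H4, and C4 is left with one hydrogen, its methyl group and C6. The methyl group and the methoxy group stay on the atoms they started on, and as drawn they stand on the same side of the C4-C6 double bond. C6-O9 is drawn as a single bond on both sides.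

What has to happen can be read straight off the two drawings. One hydrogen crosses between neighbours: H4 leaves C4 and lands on C6. Count the bonds at C6, with the double bond as two, and there are two on the left and four on the right, while C4 has four on both sides. The methyl group on C4 and the methyl group on O9 take no part in the change as drawn. The question for anyone who wants to make or keep this carbene is what that one hop of H4 costs.

Each number in a solvent rests on single points at the gas-phase geometries, in electronic energy at B3LYP-D3(BJ)/def2-SVP, and is set against the gas phase; the barrier is counted from the minimum at the reactant end of the path; up to 0.5 kcal/mol counts as about the same. The calculation finds a barrier of 20.5 kcal/mol in the gas phase. Acetonitrile lowers the barrier by 0.1 kcal/mol in the conductor-like model and lowers it by 0.5 kcal/mol in SMD: both count as about the same as in the gas phase. Toluene leaves the barrier unchanged to the tenth of a kcal/mol in the conductor-like model and lowers it by 0.4 kcal/mol in SMD: both count as about the same as in the gas phase. Between the two solvents in the conductor-like model the barrier differs by 0.1 kcal/mol, which counts as about the same. Charges are IAO charges. The named atoms are C4, the methylene carbon of the reactant that bears the methyl group, C6, the carbon that bears the methoxy group, O9, the methoxy oxygen, and H4, the hydrogen that crosses; at them H4-C6 forms, H4-C4 breaks and C4-C6 rises to a double bond. The named atoms bear about as much charge, whatever its sign, at the transition state as at the reactant end of the path. In every 100 steps computed alike whose named atoms bear about as much charge, signs aside, at the transition state, acetonitrile in the conductor-like model lowers the barrier in 46, raises it in 18 and leaves it about the same in 36: this step belongs to the 36 with about the same barrier; in SMD acetonitrile leaves this step's barrier about the same.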